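On seeing the structures, the forecaster thought of a transfer of two groups through a single ring of reacting atoms. Before that reasoning is retold, the names need fixing: partner A is `[NH2:7][N:4]1C[NH:3]1`, which bears N3, N4, H3 and N7, and partner B is `[CH2:9]=[C:2](C)N`, which bears C2 and C9. As drawn, the exocyclic amino nitrogen N7 and the ring hydrogen H3 leave the three-membered ring of one molecule and end on the two carbons of the other molecule's double bond. C9-H3 forms and C2-N7 forms, while H3-N3 breaks and N7-N4 breaks. The products are `C1N=N1` and `CC(C)(N)N`.

The forecaster reasoned that the amino group on C2 would push electron density onto C9. C9 should therefore pick up H3 readily. The forecaster judged that C2 could carry positive character and would be the natural landing place for N7. The bond from N4 to N7 was thought to be weak, and the forecaster assumed that the driving force would be moderate. It reasoned that the polarity of the alkene partner would keep the barrier below that of a transfer between unpolarized partners. For the geometry, the forecaster pictured the hydrogen roughly midway between N3 and C9. It expected the hydrogen to stay somewhat closer to N3, and it expected the cleavage of N7 from N4 to trail. The transition state should therefore be central.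

The geometry comes before the energy. In the optimised saddle point the reacting atoms form a ring of six atoms, and the vibrational analysis yields a single imaginary frequency of 226i cm-1. The forming bond to carbon is the place to begin: the calculation finds C9-H3 measuring 1.14 Å at the transition state, to be set beside C9-H3 measuring 1.10 Å at the product end of the path. The blind forecast of 1.38 Å for C9-H3 at the transition state is 0.24 Å longer than the calculated value. The bond that the hydrogen leaves starts with H3-N3 measuring 1.03 Å at the reactant end of the path, and the saddle point has H3-N3 measuring 1.85 Å at the transition state. On this distance, the forecast of 1.28 Å for H3-N3 is 0.57 Å shorter than the calculated value. The two heavy-atom bonds of the ring appear as C2-N7 measuring 2.33 Å and N7-N4 measuring 1.45 Å.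

How far each bond has come is a matter of bond orders; the bond orders are of Wiberg's kind, in the IAO basis and the charges are IAO charges, at B3LYP-D3(BJ)/def2-SVP. For the hydrogen, C9-H3 stands at 83% of its change in bond order at the transition state, and H3-N3 stands at 86% of its change in bond order. For the amino group, C2-N7 stands at 21% of its change in bond order, and N7-N4 stands at 3% of its change in bond order. The motion at the saddle point can be asked about as well: C2-N7 makes up 86% of the stretching of the four forming and breaking bonds in the imaginary mode. The electron count of the fragments has also shifted, since partner A has taken up 0.34 e of charge at the transition state. Over the whole set, the four forming and breaking bonds have made 48% of their change in bond order on average at the transition state. As to the place of the saddle point on the path, the blind forecast that the transition state would be central holds: the transition state is central.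

There remains the energy. By convention, what follows is electronic energy at ωB97M-V/def2-TZVP on geometries from B3LYP-D3(BJ)/def2-SVP in the gas phase wherever nothing else is named, with each barrier counted from the complex of the two partners. The step ends with a reaction energy in electronic energy between the minima at the two ends of the path at ωB97M-V/def2-TZVP//B3LYP-D3(BJ)/def2-SVP in the gas phase that comes to -27.2 kcal/mol. The geometry level itself yields a 44.5 kcal/mol barrier in electronic energy above the complex of the two partners at B3LYP-D3(BJ)/def2-SVP in the gas phase. A second functional returns a 51.3 kcal/mol barrier in electronic energy above the complex of the two partners at M06-2X/def2-TZVP//B3LYP-D3(BJ)/def2-SVP in the gas phase. The climb from the complex to the saddle point comes out as a 50.4 kcal/mol barrier in electronic energy above the complex of the two partners at ωB97M-V/def2-TZVP//B3LYP-D3(BJ)/def2-SVP in the gas phase. The blind forecast of 30.0 kcal/mol for the barrier in electronic energy above the complex of the two partners at ωB97M-V/def2-TZVP//B3LYP-D3(BJ)/def2-SVP in the gas phase lies 20.4 kcal/mol under the calculated value.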